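`[BH3-:8][NH3+:3].C/[CH:6]=[N:1]/c1ccc(Cl)cc1`

Two bonds have to be made, H3-N1 and H8-C6, and two have to be broken, H3-N3 and B8-H8, in the reaction `[BH3-:8][NH3+:3].C/[CH:6]=[N:1]/c1ccc(Cl)cc1>>[BH2:8][NH2:3].C[CH2:6][NH:1]c1ccc(Cl)cc1`. The step drawn here, read from left to right, is a transfer of two hydrogens from an amine borane to an imine. The amine borane on the left has B8 and N3 directly bonded; B8 carries three hydrogens, H8 among them, and N3 carries three, H3 among them, and the drawing places a formal negative charge on B8 and a formal positive charge on N3. The imine has a methyl group and one hydrogen on C6, and C6 is doubly bonded to N1, whose other substituent is a benzene ring with chlorine para to N1. H3 passes from N3 to N1, and H8 passes from B8 to C6. C6-N1 drops to a single bond. C6 ends with two hydrogens and its methyl group, an ethyl group on N1, and N1, which bears no hydrogen in the imine, now bears the former H3. On the right, one product is the chlorinated aniline with that ethyl group on its nitrogen; the other is a neutral molecule in which B8 and N3 each bear two hydrogens and neither carries a formal charge. Both levels are run on one set of geometries, from B3LYP-D3(BJ)/def2-SVP; the comparison is of electronic energies in the gas phase; each reaction energy is taken between the separate, relaxed molecules of the two sides. This step's reaction energy is -30.5 kcal/mol at B3LYP-D3(BJ)/def2-SVP and -28.8 kcal/mol at B3LYP-D3(BJ)/def2-TZVP; that is a shift of +1.7 kcal/mol. In this class, with 127 steps counted, the shift has its median at +1.1 kcal/mol; +0.5 kcal/mol to +1.8 kcal/mol holds eight of ten; among those counted, this step lies inside that span. For a further step of this class, the estimate of the reaction energy at B3LYP-D3(BJ)/def2-TZVP is the value at B3LYP-D3(BJ)/def2-SVP plus 1.1 kcal/mol, allowing 0.7 kcal/mol, as far as that span reaches from the median; what the margin covers is the shift's spread among the counted steps, not the error of either level. Applied to this step, the rule turns -30.5 kcal/mol into -29.4 kcal/mol (plus 1.1 kcal/mol), where B3LYP-D3(BJ)/def2-TZVP gives -28.8 kcal/mol; 0.6 kcal/mol apart, inside the margin.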